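Student: When people quote "the barrier" of this step, which number do they mean?

Tutor: Let us start from the bonds. In `COC/[CH:8]=[CH:6]/[CH2:2][SiH3:3]>>COC[C@H:8]([CH:6]=[CH2:2])[SiH3:3]`, Si3-C8 forms and Si3-C2 breaks. The silyl group starts on the methylene carbon C2 and ends on C8, the carbon that carries the methoxymethyl group. The double bond shifts along the chain in the same step: C6-C8 drops to a single bond, and C2-C6 rises to a double bond. As drawn, from left to right, this step is a 1,3-silyl shift of an allylsilane.

So we have two structures and a saddle point between them. How high does that saddle point stand? Does its height change with the kind of energy you quote? And does it change with the method, on the same geometries?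

A number needs a convention behind it. Unless something else is named, an energy here is an electronic energy at ωB97M-V/def2-TZVP on geometries from B3LYP-D3(BJ)/def2-SVP in the gas phase, and a barrier is counted from the reactant at its lowest located minimum. The silyl group has to cross a 47.5 kcal/mol barrier in electronic energy above the reactant at its lowest located minimum at ωB97M-V/def2-TZVP//B3LYP-D3(BJ)/def2-SVP in the gas phase.

Now let us go through the kinds of energy, one at a time, for this same saddle point. Bare electronic energy is where we stand. With the zero-point term included, the calculation arrives at a 46.4 kcal/mol barrier in electronic energy with zero-point energy above the reactant at its lowest located minimum at ωB97M-V/def2-TZVP//B3LYP-D3(BJ)/def2-SVP in the gas phase. Enthalpy is the next kind, and here the step shows a 45.8 kcal/mol barrier in enthalpy above the reactant at its lowest located minimum at ωB97M-V/def2-TZVP//B3LYP-D3(BJ)/def2-SVP in the gas phase. Free energy comes next, and the harmonic treatment gives a 47.7 kcal/mol barrier in free energy (harmonic, 1 atm) above the reactant at its lowest located minimum at ωB97M-V/def2-TZVP//B3LYP-D3(BJ)/def2-SVP in the gas phase.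

Then come the low modes. In the treatment after Grimme, each vibration's entropy lies between that of a harmonic oscillator and that of a free rotor, the softer vibrations lying closer to the rotor, while zero-point energy and enthalpy stay harmonic. That treatment yields a 47.3 kcal/mol barrier in free energy (low modes after Grimme, 1 atm) above the reactant at its lowest located minimum at ωB97M-V/def2-TZVP//B3LYP-D3(BJ)/def2-SVP in the gas phase. The standard state is the remaining choice: the harmonic treatment gives a 47.7 kcal/mol barrier in free energy (harmonic, 1 M) above the reactant at its lowest located minimum at ωB97M-V/def2-TZVP//B3LYP-D3(BJ)/def2-SVP in the gas phase, and the treatment after Grimme gives a 47.3 kcal/mol barrier in free energy (low modes after Grimme, 1 M) above the reactant at its lowest located minimum at ωB97M-V/def2-TZVP//B3LYP-D3(BJ)/def2-SVP in the gas phase.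

Next, keep the geometries and change the method. On the geometries optimised at B3LYP-D3(BJ)/def2-SVP, the saddle point's and those of the minima on both sides, the barrier in electronic energy above the reactant at its lowest located minimum in the gas phase comes to 49.2 kcal/mol at B3LYP-D3(BJ)/def2-SVP, 47.6 kcal/mol at M06-2X/6-311+G(d,p), 46.1 kcal/mol at M06-2X/def2-TZVP, 49.8 kcal/mol at ωB97X-D/def2-SVP and 47.5 kcal/mol at ωB97M-V/def2-TZVP. How far does each of the others stand from the method that made the geometries? Set against B3LYP-D3(BJ)/def2-SVP, M06-2X/6-311+G(d,p)//B3LYP-D3(BJ)/def2-SVP lowers the barrier, counted from the reactant at its lowest located minimum, by 1.6 kcal/mol, both in electronic energy in the gas phase. Next, set against B3LYP-D3(BJ)/def2-SVP, M06-2X/def2-TZVP//B3LYP-D3(BJ)/def2-SVP lowers the barrier, counted from the reactant at its lowest located minimum, by 3.1 kcal/mol, both in electronic energy in the gas phase. Finally, set against B3LYP-D3(BJ)/def2-SVP, ωB97X-D/def2-SVP//B3LYP-D3(BJ)/def2-SVP moves the barrier, counted from the reactant at its lowest located minimum, by 0.6 kcal/mol, which counts as about the same, both in electronic energy in the gas phase.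

Where does the step lead? The path closes with a reaction energy in electronic energy between the minima at the two ends of the path at ωB97M-V/def2-TZVP//B3LYP-D3(BJ)/def2-SVP in the gas phase that comes to 1.0 kcal/mol. The geometries' own method gives a reaction energy in electronic energy between the minima at the two ends of the path at B3LYP-D3(BJ)/def2-SVP in the gas phase that comes to 0.9 kcal/mol.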